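The reaction as drawn is `O[C:1](NCC[CH3:4])=[O:2]>>O[C:1]1([OH:2])NCC[CH2:4]1`. Sorted by what happens to the bonds, this step stands with steps that start from one molecule, from two public data sets, recomputed at one level, in which likewise a carbon-carbon bond forms, a hydrogen-oxygen bond forms, a carbon-hydrogen bond breaks and a carbon-oxygen double bond becomes a single bond. The class takes in which changing bonds share an atom and leaves out all else in a structure; in size the members go up to 10 non-hydrogen atoms. The bonds C1-C4 and O2-H4 have to be made, C4-H4 has to be broken, and C1-O2 drops to a single bond. The reactant is a carbamic acid with a propyl chain on nitrogen. C1 is its carbonyl carbon: it carries the double-bonded O2, a hydroxyl group and the nitrogen, which also bears one hydrogen and the chain. C4 is the terminal methyl carbon of that chain, separated from the nitrogen by two methylene groups, and H4 is one of its three hydrogens. O2 is bonded to C1 alone. At the saddle point C1, C4, H4 and O2 form a ring of four atoms. The product holds a new five-membered ring made up of C1, the nitrogen, the two methylene carbons and C4; C1 now bears two hydroxyl groups, one of them O2 with the former H4, and C4 is a ring methylene with two hydrogens. One level throughout, B3LYP-D3(BJ)/def2-SVP, gas phase, geometries and harmonic frequencies included; in this class one molecule passes through the saddle point; each barrier is taken from the minimum at the reactant end of the path. A barrier with zero-point energy is the electronic barrier plus the change in the energy that vibrations retain at absolute zero. This step's barrier is 83.6 kcal/mol in electronic energy and 80.0 kcal/mol with zero-point energy: a correction of -3.6 kcal/mol. 96 steps of the class are counted: their median correction is -3.5 kcal/mol, and four of five run from -4.5 kcal/mol to -2.6 kcal/mol; this step's correction lies inside that range. To estimate a further step of this class, take 3.5 kcal/mol off its electronic barrier and expect to be within 1.0 kcal/mol, as for at least four in five counted steps. Applied here the rule yields 80.1 kcal/mol, the calculation 80.0 kcal/mol; that leaves 0.1 kcal/mol, which is inside the margin.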